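`COC(=O)C[C:5](=[CH2:6])[CH2:3][N+:7](C)(C)[O-:1]`

The nitrogen N7 carries two methyl groups, a formal positive charge and the oxide oxygen O1, which bears a formal negative charge. Its remaining bond goes to the methylene carbon C3, and C3 is joined to the alkene carbon C5. C5 holds a side chain that ends in the methyl ester group, and its double bond runs to the methylene end C6. The step as drawn is `COC(=O)C[C:5](=[CH2:6])[CH2:3][N+:7](C)(C)[O-:1]>>COC(=O)C[C:5]([CH2:6][O:1][N:7](C)C)=[CH2:3]`. The step drawn here, read from left to right, is a [2,3]-Meisenheimer rearrangement of an allylic amine oxide. The bond C6-O1 forms and C3-N7 breaks, while C5-C3 rises to a double bond and C6-C5 drops to a single bond.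

From the structures, the product should lie clearly below the reactant. The forecaster reasoned that the charge separation of the zwitterionic reactant would vanish in the neutral product, and, mistakenly, that a weak nitrogen-oxygen dative bond would give way to a normal carbon-oxygen single bond; in fact the nitrogen stays bonded to the oxygen, and the bond that is lost is C3-N7. The forecaster concluded that the bookkeeping of bonds should favour the product strongly. For the barrier, the forecaster reasoned that the oxide oxygen would be a strong nucleophile, and that the charged nitrogen would already weaken the breaking carbon-nitrogen bond. The forecaster assumed that the side chain on C5 would not raise the barrier, and that a reactant of high energy would bring the barrier down somewhat.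

How high the barrier stands depends on what is counted. The level is ωB97M-V/def2-TZVP//B3LYP-D3(BJ)/def2-SVP in the gas phase, the energies are given in electronic energy and a barrier is counted from the reactant at its lowest located minimum, unless something else is named. On that footing the calculation finds a barrier that comes to 24.8 kcal/mol in electronic energy above the reactant at its lowest located minimum at ωB97M-V/def2-TZVP//B3LYP-D3(BJ)/def2-SVP in the gas phase. The blind forecast of 17.0 kcal/mol for the barrier in electronic energy above the reactant at its lowest located minimum at ωB97M-V/def2-TZVP//B3LYP-D3(BJ)/def2-SVP in the gas phase proved 7.8 kcal/mol too low.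

Zero-point energy comes next, with a barrier that comes to 23.7 kcal/mol in electronic energy with zero-point energy above the reactant at its lowest located minimum at ωB97M-V/def2-TZVP//B3LYP-D3(BJ)/def2-SVP in the gas phase. Enthalpy brings a barrier that comes to 23.4 kcal/mol in enthalpy above the reactant at its lowest located minimum at ωB97M-V/def2-TZVP//B3LYP-D3(BJ)/def2-SVP in the gas phase. The free energy of activation is the difference in free energy between the saddle point and the reactant, the quantity from which the rate of the step is read. A first value of that quantity is a barrier that comes to 25.0 kcal/mol in free energy (harmonic, 1 atm) above the reactant at its lowest located minimum at ωB97M-V/def2-TZVP//B3LYP-D3(BJ)/def2-SVP in the gas phase. A second treatment of the vibrations gives a barrier that comes to 24.3 kcal/mol in free energy (low modes after Grimme, 1 atm) above the reactant at its lowest located minimum at ωB97M-V/def2-TZVP//B3LYP-D3(BJ)/def2-SVP in the gas phase. The standard state is the remaining choice, and it gives a barrier that comes to 25.0 kcal/mol in free energy (harmonic, 1 M) above the reactant at its lowest located minimum at ωB97M-V/def2-TZVP//B3LYP-D3(BJ)/def2-SVP in the gas phase and a barrier that comes to 24.3 kcal/mol in free energy (low modes after Grimme, 1 M) above the reactant at its lowest located minimum at ωB97M-V/def2-TZVP//B3LYP-D3(BJ)/def2-SVP in the gas phase.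

The same structures also serve for other levels of theory. One set of structures, the saddle point and the minima on both sides as optimised at B3LYP-D3(BJ)/def2-SVP, gives a barrier in electronic energy above the reactant at its lowest located minimum in the gas phase of 13.1 kcal/mol at B3LYP-D3(BJ)/def2-SVP, 16.7 kcal/mol at B3LYP-D3(BJ)/def2-TZVP, 16.6 kcal/mol at PBE0-D3(BJ)/def2-SVP, 19.9 kcal/mol at ωB97X-D/def2-SVP and 24.8 kcal/mol at ωB97M-V/def2-TZVP. Within one functional, set against B3LYP-D3(BJ)/def2-SVP, B3LYP-D3(BJ)/def2-TZVP//B3LYP-D3(BJ)/def2-SVP raises the barrier, counted from the reactant at its lowest located minimum, by 3.6 kcal/mol; both barriers are in electronic energy in the gas phase. With a second functional, set against B3LYP-D3(BJ)/def2-SVP, PBE0-D3(BJ)/def2-SVP//B3LYP-D3(BJ)/def2-SVP raises the barrier, counted from the reactant at its lowest located minimum, by 3.5 kcal/mol; both barriers are in electronic energy in the gas phase. With a third, set against B3LYP-D3(BJ)/def2-SVP, ωB97X-D/def2-SVP//B3LYP-D3(BJ)/def2-SVP raises the barrier, counted from the reactant at its lowest located minimum, by 6.8 kcal/mol; both barriers are in electronic energy in the gas phase.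

What remains is where the step leads. The path shows a reaction energy of -18.8 kcal/mol in electronic energy between the minima at the two ends of the path at B3LYP-D3(BJ)/def2-SVP in the gas phase. The step has a reaction energy of -15.2 kcal/mol in electronic energy between the minima at the two ends of the path at ωB97M-V/def2-TZVP//B3LYP-D3(BJ)/def2-SVP in the gas phase. The two species have a reaction energy of -11.0 kcal/mol in electronic energy between the reactant and the product, each at its lowest located minimum at ωB97M-V/def2-TZVP//B3LYP-D3(BJ)/def2-SVP in the gas phase. The blind forecast of -31.0 kcal/mol for the reaction energy in electronic energy between the reactant and the product, each at its lowest located minimum at ωB97M-V/def2-TZVP//B3LYP-D3(BJ)/def2-SVP in the gas phase proved 20.0 kcal/mol too low.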